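How high is the barrier when this bicycle loses dinitrogen, and what does its transition state look like?

Let us take that the way a forecaster took it. The forecaster could see the drawn structures, the bonds that change, the level, the medium and what was asked; it could see no number from the calculation.

So begin with the drawing. The reactant is `C[C@@:1]12[N:8]=[CH:5][C@@H:3]([N:2]=[N:7]1)[C@H](C(F)(F)F)[C@H]2[N+](=O)[O-]`. Its two bridgeheads are C1 and C3, and three bridges run between them. One bridge is the doubly bonded nitrogen pair, with N7 on C1 and N2 on C3. Another is made of N8 and C5, joined by a double bond, with N8 on C1 and C5 on C3. The third is a pair of saturated carbons: the one on C1 carries the nitro group, and the one on C3 carries the trifluoromethyl group. C1 also carries a methyl group.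

Two bonds break in this step, C1-N7 and N2-C3, and the nitrogen pair leaves as dinitrogen, with N7-N2 rising to a triple bond. C1-N8 rises to a double bond, C3-C5 rises to a double bond, and C5-N8 drops to a single bond. What remains is the six-membered ring `CC1=NC=C[C@H](C(F)(F)F)[C@H]1[N+](=O)[O-]`.

From this drawing the forecaster reasoned toward the energy of the step. It thought the triple bond of dinitrogen and the opening of the bicycle should release a great deal of energy. It expected so strong a release to bring an early transition state. The forecaster judged that a loss of dinitrogen of this kind should be facile. It thought the nitro and trifluoromethyl groups should neither strongly raise nor strongly lower the barrier.

The forecaster then compared the two bridgeheads. It reasoned that the methyl group should stabilise radical or cationic character developing at C1. It thought the inductive pull of the trifluoromethyl group beside C3 should disfavour such character at C3. The forecaster concluded that C1-N7 should stand noticeably longer than N2-C3 at the transition state.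

Now to the calculation, and to the energies first. Unless something else is named, an energy here is an electronic energy at ωB97M-V/def2-TZVP on geometries from B3LYP-D3(BJ)/def2-SVP in the gas phase, and a barrier is counted from the reactant at its lowest located minimum. Across the step as a whole the calculation gives a -36.3 kcal/mol reaction energy in electronic energy between the separate, relaxed molecules of the two sides at ωB97M-V/def2-TZVP//B3LYP-D3(BJ)/def2-SVP in the gas phase. The climb to the transition state comes out as a barrier of 9.4 kcal/mol in electronic energy above the reactant at its lowest located minimum at ωB97M-V/def2-TZVP//B3LYP-D3(BJ)/def2-SVP in the gas phase. The blind forecast of 20.0 kcal/mol for the barrier in electronic energy above the reactant at its lowest located minimum at ωB97M-V/def2-TZVP//B3LYP-D3(BJ)/def2-SVP in the gas phase came out 10.6 kcal/mol too high.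

Next come the two breaking bonds. At C1 the path opens with C1-N7 measuring 1.52 Å at the reactant end of the path and then has C1-N7 measuring 1.80 Å at the transition state. The forecast of 2.15 Å for C1-N7 came out 0.35 Å too long. On the other side, at C3, the computed path has N2-C3 measuring 1.52 Å at the reactant end of the path and then N2-C3 measuring 1.83 Å at the transition state. The forecast of 1.98 Å for N2-C3 came out 0.15 Å too long, which counts as a hit. Set side by side, C1-N7 at the transition state, 1.80 Å, and N2-C3, 1.83 Å, are about the same.

Lengths are one measure of a changing bond, and bond orders are another. Bond orders are Wiberg bond orders in the IAO basis and charges are IAO charges, at B3LYP-D3(BJ)/def2-SVP. The two breaking bonds carry a C1-N7 bond order of 0.58 at the transition state and an N2-C3 bond order of 0.58. For the nitrogen pair the structure shows an N7-N2 bond order of 2.33. Around the ring it shows a C1-N8 bond order of 1.24, a C3-C5 bond order of 1.23 and a C5-N8 bond order of 1.60.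

How do the two breaking bonds compare in progress? Bond by bond, C1-N7 stands at 36% of its change in bond order, and N2-C3 stands at 37% of its change in bond order. N2-C3 and C1-N7 are about equally far along at the transition state, and along the path N2-C3 and C1-N7 change together. What of the course of the step as a whole? In the calculation, the path has a single stage. And how far has the step come at its saddle point? On average the two breaking bonds stand at 37% of their change in bond order at the transition state. The blind forecast that the transition state would be early holds: this is an early transition state.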